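`[CH:3]#[N+:4][CH2-:5].CC(=O)O[CH:9]=[CH2:2]`

On the alkene, the acetoxy group sits on C9, and C2 at the other end carries only hydrogens. The three atoms of the dipole run C3, N4, C5: C3 carries one hydrogen and a triple bond to N4, while C5 is a methylene end with a formal negative charge beside the positive N4. The reaction as drawn is `[CH:3]#[N+:4][CH2-:5].CC(=O)O[CH:9]=[CH2:2]>>CC(=O)O[C@@H:9]1[CH:3]=[N:4][CH2:5][CH2:2]1`.

The step drawn here, read from left to right, is a 1,3-dipolar cycloaddition of a nitrile ylide to an alkene.

Which bonds change? C3-C9 forms and C5-C2 forms, C9-C2 drops to a single bond, and C3-N4 drops from a triple to a double bond. The product is a five-membered ring with one nitrogen in it, and the acetoxy group remains on a saturated ring carbon.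

What should the energies look like? The forecaster reasoned that the dipole would be very reactive and high in energy. It reasoned that the alkene would carry no strong activation. A barrier should therefore remain, and the dipole's reactivity should limit it. The forecaster also expected the reaction to release energy. It reasoned that two new carbon-carbon bonds would replace the alkene pi bond and the weak, charge-separated pi system of the dipole. The product should hold an ordinary imine, and the dipole should lie uphill of its cycloadduct.

How high is the barrier, then? Unless something else is named, barriers are counted from the separated molecules and given in electronic energy, in the gas phase, at ωB97M-V/def2-TZVP//B3LYP-D3(BJ)/def2-SVP. The calculation places the saddle point at a barrier of 7.2 kcal/mol at ωB97M-V/def2-TZVP//B3LYP-D3(BJ)/def2-SVP in the gas phase, in electronic energy, above the separated molecules. The blind forecast of 10.0 kcal/mol for the barrier in electronic energy above the separated molecules at ωB97M-V/def2-TZVP//B3LYP-D3(BJ)/def2-SVP in the gas phase was 2.8 kcal/mol too high.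

Does that number change with the kind of energy? Zero-point energy comes first, with a barrier of 8.7 kcal/mol at ωB97M-V/def2-TZVP//B3LYP-D3(BJ)/def2-SVP in the gas phase, in electronic energy with zero-point energy, above the separated molecules. Enthalpy stands at a barrier of 8.0 kcal/mol at ωB97M-V/def2-TZVP//B3LYP-D3(BJ)/def2-SVP in the gas phase, in enthalpy, above the separated molecules. The harmonic free energy comes to a barrier of 20.1 kcal/mol at ωB97M-V/def2-TZVP//B3LYP-D3(BJ)/def2-SVP in the gas phase, in free energy (harmonic, 1 atm), above the separated molecules.

The treatment of low modes after Grimme gives each vibration an entropy between that of a harmonic oscillator and that of a free rotor, closer to the rotor the softer the vibration, while zero-point energy and enthalpy stay harmonic. That treatment yields a barrier of 20.8 kcal/mol at ωB97M-V/def2-TZVP//B3LYP-D3(BJ)/def2-SVP in the gas phase, in free energy (low modes after Grimme, 1 atm), above the separated molecules.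

The standard state is the remaining choice. The harmonic treatment then yields a barrier of 18.2 kcal/mol at ωB97M-V/def2-TZVP//B3LYP-D3(BJ)/def2-SVP in the gas phase, in free energy (harmonic, 1 M), above the separated molecules. The treatment of low modes yields a barrier of 18.9 kcal/mol at ωB97M-V/def2-TZVP//B3LYP-D3(BJ)/def2-SVP in the gas phase, in free energy (low modes after Grimme, 1 M), above the separated molecules.

Where does the step lead?

The path ends with a reaction energy of -71.3 kcal/mol at ωB97M-V/def2-TZVP//B3LYP-D3(BJ)/def2-SVP in the gas phase, in electronic energy, between the minima at the two ends of the path. The geometry level gives a reaction energy of -63.3 kcal/mol at B3LYP-D3(BJ)/def2-SVP in the gas phase, in electronic energy, between the minima at the two ends of the path. The separated molecules give a reaction energy of -76.1 kcal/mol at ωB97M-V/def2-TZVP//B3LYP-D3(BJ)/def2-SVP in the gas phase, in electronic energy, between the separate, relaxed molecules of the two sides. The blind forecast of -68.0 kcal/mol for the reaction energy in electronic energy between the separate, relaxed molecules of the two sides at ωB97M-V/def2-TZVP//B3LYP-D3(BJ)/def2-SVP in the gas phase was 8.1 kcal/mol too high.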